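`C[C:8]#[N+:4][N-:9]/[CH:5]=[N:7]/c1cccc(C#N)c1`

What has to be made and what has to be broken among C8, N4, N9, C5 and N7 in `C[C:8]#[N+:4][N-:9]/[CH:5]=[N:7]/c1cccc(C#N)c1>>C[c:8]1[n:4][n:9][cH:5][n:7]1-c1cccc(C#N)c1`, and what does the barrier of this step come to?

The step drawn here, read from left to right, is a ring closure of an N-imidoyl nitrile imine to a 4H-1,2,4-triazole.

Start with the one bond that has to be made: C8-N7 forms. No link between two atoms is lost; every other change is a change of drawn bond order along the chain. That open chain runs from C8 through N4, N9 and C5 to N7. C8 carries a methyl group and is drawn with a triple bond to N4. N4 bears a formal positive charge, and N9, bonded to it, bears a formal negative charge. N9 is singly bonded to C5, which carries one hydrogen and is drawn with a double bond to N7. N7 carries a benzene ring with a cyano group in the meta position. In the product, C8-N4 is drawn as a double bond, N9-C5 rises to a double bond, and C5-N7 drops to a single bond. What is new is a five-membered ring closed by C8-N7, with both formal charges gone: C8 now bears N7 beside N4 and its methyl group, and N7 is bonded to C8, C5 and the benzene ring.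

The class here is one where one molecule passes through the saddle point; the barriers stand above the reactant at its lowest located minimum, and B3LYP-D3(BJ)/def2-SVP supplied energies, geometries and harmonic frequencies, for an ideal gas at 298.15 K and 1 atm. The Gibbs free energy of activation is the electronic barrier plus the changes in zero-point energy and thermal enthalpy, plus the entropy term, which is minus the temperature times the change in entropy. The electronic barrier of this step, 6.4 kcal/mol, becomes 7.1 kcal/mol in free energy: the correction amounts to +0.7 kcal/mol. The entropy term alone comes to +1.8 kcal/mol: a single molecule keeps its translation and nearly all its rotation on the way to the saddle point. Four in five corrections among 65 counted steps of this class fall between 0.0 kcal/mol and +1.2 kcal/mol; the median is +0.6 kcal/mol; the step told here lies inside that range. The rule to carry over: electronic barrier plus 0.6 kcal/mol gives the barrier in free energy, within 0.6 kcal/mol for at least four in five counted steps. Checked on this step itself: 7.0 kcal/mol from the rule, 7.1 kcal/mol from the calculation, a distance of 0.1 kcal/mol, inside the margin.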